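The bonds to be made and broken carry their atom labels in `N#C[C@@H:8]([OH:5])[CH:2]=[O:6]>>N#C[C:8](=[O:5])[CH2:2][OH:6]`. Sorted by what happens to the bonds, this step stands with steps that start from one molecule, from two public data sets, recomputed at one level, in which likewise a carbon-hydrogen bond forms, a hydrogen-oxygen bond forms, a carbon-hydrogen bond breaks, a hydrogen-oxygen bond breaks, a carbon-oxygen single bond becomes a double bond and a carbon-oxygen double bond becomes a single bond. The class takes in which changing bonds share an atom and leaves out all else in a structure; in size the members go up to 10 non-hydrogen atoms.

The two structures are isomers. In the reactant `N#C[C@@H:8]([OH:5])[CH:2]=[O:6]`, C8 is a stereocentre: it bears the cyano group, the hydrogen H8, the hydroxyl oxygen O5 and the carbon C2. O5 is singly bonded to C8 and carries the hydrogen H5. C2 is the carbon of an aldehyde group: it has a hydrogen of its own and a double bond to O6, and O6 has no other partner. Two of the six reacting atoms are hydrogens, and each of them has a new partner in the product. H8 parts from C8: C8-H8 breaks and C2-H8 forms. H5 parts from O5: O5-H5 breaks and O6-H5 forms. O5-C8 rises to a double bond, and C2-O6 drops to a single bond. At the saddle point the reacting atoms form a ring of six atoms: C8, H8, C2, O6, H5 and O5. The product `N#C[C:8](=[O:5])[CH2:2][OH:6]` has a new carbonyl group at C8, which now bears the cyano group, the double-bonded O5 and C2, and is no longer a stereocentre. C2 is now a methylene carbon, and it bears a new hydroxyl group through O6.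

B3LYP-D3(BJ)/def2-SVP for energies, geometries and harmonic frequencies alike, an ideal gas at 298.15 K and 1 atm; in this class one molecule passes through the saddle point, and barriers count from the minimum at the reactant end of the path. To reach a free energy of activation the electronic barrier is corrected for zero-point energy, for thermal enthalpy and, through minus the temperature times its change, for entropy. This step's barrier: 42.8 kcal/mol in electronic energy, 39.9 kcal/mol in free energy; the correction is -2.9 kcal/mol. 76 steps of the class are counted: their median correction is -3.2 kcal/mol, and four of five run from -4.3 kcal/mol to -2.5 kcal/mol; this step's correction lies inside that range. An estimate for a further step of the class: its electronic barrier with 3.2 kcal/mol taken off, give or take 1.1 kcal/mol; at least four counted steps in five bear that out. For this step the median correction gives 39.6 kcal/mol, the computed barrier 39.9 kcal/mol: a gap of 0.3 kcal/mol, inside the margin.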